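At the reactant end of the path stands `CO[C@@H:5]1[CH2:1][C:4](C(F)(F)F)=[N:6]1`, a molecule with a four-membered ring of three carbons and one nitrogen. Going round the ring, one meets C5, C1, C4 and N6. C5 carries the methoxy group and one hydrogen and is the stereocentre of the molecule. C1 is a methylene with its two hydrogens. C4 carries the trifluoromethyl group and is joined to N6 by the double bond of the ring. N6 bears no substituent outside the ring. The reaction as drawn is `CO[C@@H:5]1[CH2:1][C:4](C(F)(F)F)=[N:6]1>>CO/[CH:5]=[N:6]\[C:4](C(F)(F)F)=[CH2:1]`. As drawn, from left to right, this step is a four-electron ring opening of a 1-azetine.

Set the two sides of the drawing next to each other. C1-C5 breaks, so the ring opens and an open chain remains. In that chain C5 is joined to N6, N6 to C4 and C4 to C1. C1-C4 rises to a double bond, N6-C5 rises to a double bond, and C4-N6 drops to a single bond. The methoxy group stays on C5 and the trifluoromethyl group stays on C4, so neither group moves.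

To follow the energy and the bonds along the path, two conventions are needed. Unless something else is named, an energy here is an electronic energy at B3LYP-D3(BJ)/def2-SVP in the gas phase, and a barrier is counted from the minimum at the reactant end of the path. The bond orders are of Wiberg's kind, in the IAO basis and the charges are IAO charges.

The bond to look at along the path is C1-C5, the bond drawn as breaking. In the calculation, 25% into the stretch of the path in which the bonds change, the electronic energy at B3LYP-D3(BJ)/def2-SVP in the gas phase stands at 26.0 kcal/mol above the minimum at the reactant end of the path; C1-C5 is 1.96 Å long (bond order 0.75).

Where does the transition state lie? The transition state comes at 46% of the stretch of the path in which the bonds change. Judged by how far the bond change has come at the transition state, 49% (under 40% early, over 60% late), the transition state is central; the per cent of the stretch says where it lies on the way, which is another measure. The path has a single stage.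

How far along the stretch does C1-C5 reach half of its change? C1-C5 reaches half of its change at 47% of the stretch of the path in which the bonds change.

How high is the climb to that transition state? The climb comes out as a barrier in electronic energy above the minimum at the reactant end of the path at B3LYP-D3(BJ)/def2-SVP in the gas phase that comes to 32.2 kcal/mol. Beside it stands a barrier in electronic energy above the minimum at the reactant end of the path at ωB97M-V/def2-TZVP//B3LYP-D3(BJ)/def2-SVP in the gas phase that comes to 36.5 kcal/mol.

Going on along the path, the bond to look at is still C1-C5. In the computed path, 94% into the stretch of the path in which the bonds change, the electronic energy at B3LYP-D3(BJ)/def2-SVP in the gas phase stands at 9.9 kcal/mol above the minimum at the reactant end of the path; C1-C5 is 2.53 Å long (bond order 0.09).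

At 94% of that stretch the path is not yet at its end: the energy there lies 26.7 kcal/mol above the minimum at the product end of the path. The step has a reaction energy in electronic energy between the minima at the two ends of the path at B3LYP-D3(BJ)/def2-SVP in the gas phase that comes to -16.8 kcal/mol.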